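Start with what sits on the reacting atoms, because you can read all of it from the drawing: `COc1cccc([C:9](=[O:5])[N:3](C)[SiH3:1])c1>>COc1cccc(/[C:9]([O:5][SiH3:1])=[N:3]\C)c1`. The step drawn here, read from left to right, is a 1,3-shift of a silyl group from nitrogen to oxygen.

What is the molecule on the left? It is an amide. Its carbonyl carbon C9 has a double bond to O5 and a single bond to N3, and its third neighbour is a benzene ring. That ring carries a methoxy group meta to C9. What does N3 carry? It has three neighbours: C9, a methyl group and the silyl group, whose silicon Si1 bears three hydrogens. O5 has C9 as its one neighbour.

And the molecule on the right? It is a silyl imidate. Here N3 has two neighbours, C9 and the methyl carbon, while O5 links C9 to Si1. Which bond is new? Si1-O5 forms. Which bond is gone? Si1-N3 breaks. What happens between the three atoms of the amide unit? N3-C9 rises to a double bond. C9-O5 drops to a single bond. The aryl-bearing carbon C9 therefore has a double bond to nitrogen and a single bond to oxygen on the product side.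

A reaction energy is the difference between the reactant and the product, each at its lowest located minimum; the two levels differ in how the energy is computed, not in the structures: the geometries are those of B3LYP-D3(BJ)/def2-SVP; the energies are electronic, in the gas phase. At M06-2X/def2-TZVP this step's reaction energy is 2.1 kcal/mol; at ωB97M-V/def2-TZVP it is 3.2 kcal/mol; that is a shift of +1.1 kcal/mol. Within the class, over 198 counted steps, the median shift is +0.9 kcal/mol, with eight of ten between +0.5 kcal/mol and +1.4 kcal/mol; this step is among those counted and lies inside that span. With a further step of this class in hand, add 0.9 kcal/mol to its reaction energy at M06-2X/def2-TZVP to estimate the one at ωB97M-V/def2-TZVP; 0.5 kcal/mol is the margin, as far as that span reaches from the median; the margin tells how well the one level can stand in for the other in this class, not how accurate either is. For this step the rule yields 2.1 kcal/mol plus 0.9 kcal/mol, that is 3.0 kcal/mol; the calculation at ωB97M-V/def2-TZVP has 3.2 kcal/mol; the two values lie 0.2 kcal/mol apart, inside the margin.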